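`c1ccc(/[C:7]([CH3:5])=[CH:6]/[CH:8]=[O:1])nc1`

Start with what sits on the reacting atoms in the drawing: C7 carries the methyl carbon C5 and a pyridine ring, joined through the ring carbon next to the nitrogen, while C6 links C7 to the aldehyde group of C8 and O1: `c1ccc(/[C:7]([CH3:5])=[CH:6]/[CH:8]=[O:1])nc1>>c1ccc([C:7](=[CH2:5])/[CH:6]=[CH:8]\[OH:1])nc1`.

The step drawn here, read from left to right, is a [1,5] sigmatropic shift of hydrogen from a methyl group, cis to the carbonyl group, to the oxygen of an enone or enal, giving a dienol.

The reactant is an enal: C7 and C6 share a double bond, C6 bears one hydrogen, and C8 bears one hydrogen and the carbonyl oxygen O1. C7 bears no hydrogen at all, and O1 bears none either. The methyl carbon C5 holds three hydrogens, and H5 is one of them. The product is a dienol, with a methylene end at C5 and a hydroxyl group on C8. H5 passes from C5 to O1: H5-O1 is the new bond and H5-C5 is lost. C5-C7 rises to a double bond, and C6-C8 rises to a double bond. C7-C6 drops to a single bond, and C8-O1 drops to a single bond.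

All energies are electronic energies in the gas phase; the geometries come from B3LYP-D3(BJ)/def2-SVP and stay the same at both levels; each reaction energy is taken between the reactant and the product, each at its lowest located minimum. This step's reaction energy reads 3.4 kcal/mol at M06-2X/def2-TZVP and 5.2 kcal/mol at ωB97M-V/def2-TZVP; that is a shift of +1.8 kcal/mol. Among the 153 steps counted for this class, the same change of level shifts the reaction energy by +1.8 kcal/mol in the median, by +1.5 kcal/mol to +2.0 kcal/mol in eight of ten; among those counted, this step lies inside that span. On a further step of the class, add 1.8 kcal/mol to its reaction energy at M06-2X/def2-TZVP to estimate the one at ωB97M-V/def2-TZVP, give or take 0.3 kcal/mol, that span's farthest reach from its median; what the margin covers is the shift's spread among the counted steps, not the error of either level. On this step 3.4 kcal/mol plus 1.8 kcal/mol gives 5.2 kcal/mol, which is the value computed at ωB97M-V/def2-TZVP to the tenth.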